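The bonds that have to be made and broken are read from the drawing `C/[N+:9]([CH2-:3])=[CH:4]/C#N.C[Se][CH:6]=[CH2:7]>>C[Se][C@@H:6]1[CH2:3][N:9](C)[C@@H:4](C#N)[CH2:7]1`: C4-C7 and C3-C6 are new bonds, both between carbons, and no single bond is broken. The step drawn here, read from left to right, is a 1,3-dipolar cycloaddition of an azomethine ylide to an alkene. The ylide is an open chain of three atoms at its reacting centre, with N9 in the middle. N9 carries a methyl group and a formal positive charge. C3, a methylene carbon with a formal negative charge, is singly bonded to N9. C4 is joined to N9 by a double bond and carries one hydrogen and the cyano group. The alkene has a double bond between C6 and C7: C6 carries one hydrogen and a methylseleno group, and C7 is a methylene end. The product is a neutral saturated ring of five atoms, one nitrogen and four carbons. In it N9 is bonded to C3 and C4, and C6 is bonded to C3 and C7. C7-C6 drops to a single bond. The double bond between nitrogen and the cyano-bearing carbon is a single bond on the product side, and the formal charges are absent there. C4 and C6 are the two stereocentres as drawn. Electronic energies in the gas phase are used throughout; both levels are run on one set of geometries, from B3LYP-D3(BJ)/def2-SVP; each reaction energy is taken between the separate, relaxed molecules of the two sides. The reaction energy of this step is -58.5 kcal/mol at M06-2X/def2-TZVP, -63.2 kcal/mol at ωB97M-V/def2-TZVP; that is a shift of -4.7 kcal/mol. Among the 449 steps counted for this class, the shift has its median at -4.5 kcal/mol; -5.3 kcal/mol to -3.6 kcal/mol holds eight of ten; this step is among those counted and lies inside that span. For a further step of this class, the estimate of the reaction energy at ωB97M-V/def2-TZVP is the value at M06-2X/def2-TZVP less 4.5 kcal/mol, give or take 0.9 kcal/mol, that span's farthest reach from its median; that margin is on the change of level alone. Worked on this step, -58.5 kcal/mol less 4.5 kcal/mol makes -63.0 kcal/mol, against -63.2 kcal/mol at ωB97M-V/def2-TZVP; the two values lie 0.2 kcal/mol apart, inside the margin.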